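Which bonds change in `C[C:2]1=[C:9](c2ccccc2Cl)[N:1](C)[C:5](=[O:6])[C:4]1=O>>C[C:2](/[C:9](c1ccccc1Cl)=[N:1]/C)=[C:4]=O.[C-:5]#[O+:6]`, and what does the barrier of this step come to?

The two bonds to break are N1-C5 and C5-C4; the other four changes are changes of bond order between atoms that stay bonded. The step drawn here, read from left to right, is a loss of carbon monoxide from a pyrrole-2,3-dione to an imidoylketene.

Start with the reactant. It holds a ring of five atoms: N1, C5, C4, C2 and C9 in that sequence, with C9 bonded back to N1. N1 bears a methyl group and stands between C5 and C9. C5 is a carbonyl carbon, doubly bonded to O6, and its neighbour C4 is a second carbonyl carbon, so the two carbonyl groups stand side by side. C2 bears a methyl group, C9 bears an ortho-chlorophenyl group, and these two carbons share the one carbon-carbon double bond of the ring. The bonds from these three groups to the ring atoms stay as they are.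

N1-C5 and C5-C4 are the two single bonds that hold C5 in the ring. With both broken, the ring is open and C5 leaves with O6 as a separate molecule. In that molecule C5-O6 rises to a triple bond, drawn with a formal negative charge on C5 and a formal positive charge on O6. In the open chain, N1-C9 rises to a double bond, C2-C9 drops to a single bond, and C4-C2 rises to a double bond. N1 and C9 now form an imine unit, and C2, C4 and the oxygen on C4 form a ketene unit.

Both barriers are electronic energies in the gas phase, counted from the reactant at its lowest located minimum, on geometries from B3LYP-D3(BJ)/def2-SVP. 49.5 kcal/mol at B3LYP-D3(BJ)/def2-SVP, 47.5 kcal/mol at ωB97M-V/def2-TZVP: this step's barrier moves by -2.0 kcal/mol between the two. That move has a median of -2.6 kcal/mol in its class (84 steps computed alike) and runs from -3.9 kcal/mol to -1.6 kcal/mol in eight of ten: this step lies inside that span. The barrier at B3LYP-D3(BJ)/def2-SVP with the class's median added came within 1.3 kcal/mol of the barrier at ωB97M-V/def2-TZVP in eight of ten or more of these steps: allow for as much on a next step of the class. On this step itself 49.5 kcal/mol with the median added gives 46.9 kcal/mol, 0.6 kcal/mol from the 47.5 kcal/mol at ωB97M-V/def2-TZVP: within that allowance.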